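`COc1ccccc1[N:9]=[N+:7]=[N-:1].C[C:3]#[C:2]Br`

The bonds to be made are N9-C3 and N1-C2, and the reaction as drawn breaks none: `COc1ccccc1[N:9]=[N+:7]=[N-:1].C[C:3]#[C:2]Br>>COc1ccccc1-[n:9]1[n:7][n:1][c:2](Br)[c:3]1C`. As drawn, from left to right, this step is a 1,3-dipolar cycloaddition of an azide to an alkyne. The azide `COc1ccccc1[N:9]=[N+:7]=[N-:1]` is a benzene ring carrying a methoxy group and, on the neighbouring ring carbon, a chain of three nitrogens. N9 is attached to the ring, N7 stands in the middle of the chain with a formal positive charge, and N1 is the end atom with a formal negative charge. The alkyne `C[C:3]#[C:2]Br` has a triple bond between C3 and C2, with a methyl group on C3 and a bromine atom on C2. Each end of the nitrogen chain meets one alkyne carbon: N9 is joined to C3 and N1 to C2. This places the methyl-bearing carbon beside the nitrogen that carries the aryl group. N7 gains no bond to carbon. The triple bond C3-C2 and the link N7-N1, drawn as a double bond in the azide, both become bonds of a new ring. That ring is the new feature of `COc1ccccc1-[n:9]1[n:7][n:1][c:2](Br)[c:3]1C`: five-membered, made of three nitrogens and two carbons, with the aryl group on N9, bromine on C2 and methyl on C3, and with the formal charges gone. Both barriers count from the separated molecules, at B3LYP-D3(BJ)/def2-SVP in the gas phase, with geometries and harmonic frequencies of that level; in this class two molecules meet at the saddle point. Zero-point energy is what a molecule's vibrations keep at absolute zero; a barrier takes in its change from starting point to saddle point. In electronic energy the barrier is 15.5 kcal/mol, with zero-point energy 16.1 kcal/mol: this step's correction comes to +0.6 kcal/mol. Among 177 steps of this class the correction runs from +0.5 kcal/mol to +0.9 kcal/mol in four cases of five, with +0.7 kcal/mol as its median; the step told here lies inside that range. To estimate a further step of this class, add 0.7 kcal/mol to its electronic barrier and expect to be within 0.2 kcal/mol, as for at least four in five counted steps. This step's own sum, 16.2 kcal/mol, misses the computed 16.1 kcal/mol by 0.1 kcal/mol: inside the margin.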